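The oxazol-2-yl member: `c1coc(-c2cc[c:9]([N:4]=[N+:1]=[N-:2])[n:3]c2)n1>>c1coc(-c2cc[c:9]3[n:4][n:1][n:2][n:3]3c2)n1`. The ethyl member: `CCc1cc[c:9]([N:4]=[N+:1]=[N-:2])[n:3]c1>>CCc1cc[c:9]2[n:4][n:1][n:2][n:3]2c1`. The pair shown is made of two reactions of a single class: each time, from left to right as drawn, an azide-tetrazole ring closure.

A single group separates the two reactions: the oxazol-2-yl member bears an oxazol-2-yl ring at the ring carbon where the ethyl member bears an ethyl group. On the left-hand side of each stands a pyridine ring with an azide chain on C9, the carbon bonded to the ring nitrogen N3; the chain runs N4, N1, N2, with N4 attached to C9 and N2 at its free end. On the right-hand side of each stands a fused bicycle, in which a five-membered tetrazole ring shares an edge with a six-membered ring. The atoms of the tetrazole ring are C9, N4, N1, N2 and N3. One bond is present on the right-hand side and absent on the left-hand side, N3-N2, and it closes that ring; the drawing shows no bond between the labelled atoms gone. On both sides the changed group sits further off from these atoms: the carbon bearing it lies opposite C9 in the same ring, and one unlabelled ring carbon stands between it and N3.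

The four reaction energies are electronic energies, computed for the gas phase; the four numbers rest on the structures optimised at B3LYP-D3(BJ)/def2-SVP; a difference of 1.0 kcal/mol or less is too close to call; above that, the lower reaction energy is the more negative or less positive one; a reaction energy is, for both members, the difference between the reactant and the product, each at its lowest located minimum, left-hand side subtracted from right-hand side. For the reaction energy at B3LYP-D3(BJ)/def2-SVP the calculation returns 2.1 kcal/mol for the oxazol-2-yl member and 0.8 kcal/mol for the ethyl member: the ethyl member is lower in reaction energy by 1.3 kcal/mol. The reaction energies at B3LYP-D3(BJ)/def2-TZVP are 2.2 kcal/mol (the oxazol-2-yl member) and 0.7 kcal/mol (the ethyl member); the two differ by 1.5 kcal/mol, with the ethyl member the lower. Run the ethyl member's reaction forwards and the oxazol-2-yl member's backwards, on paper: the energy of that exchange is the ethyl member's reaction energy less the oxazol-2-yl member's. Putting B3LYP-D3(BJ)/def2-TZVP in place of B3LYP-D3(BJ)/def2-SVP shifts the oxazol-2-yl member's reaction energy by +0.1 kcal/mol and the ethyl member's by -0.1 kcal/mol; that takes the difference from -1.3 kcal/mol to -1.5 kcal/mol: a change of 0.2 kcal/mol. Within the class (447 counted pairs from 391 reactions), signs aside, the median is 0.1 kcal/mol for a reaction energy's shift and 0.1 kcal/mol for a difference's change, and 0.3 kcal/mol bounds the change in eight pairs out of ten; for the 162 pairs that can be ranked at B3LYP-D3(BJ)/def2-SVP, the ranking at B3LYP-D3(BJ)/def2-TZVP is the same in 153, reversed in none and too close to call in 9; this pair is one of the pairs counted for the class. In the case of one more pair from this class, the difference at B3LYP-D3(BJ)/def2-SVP serves as the estimate at B3LYP-D3(BJ)/def2-TZVP, to within 0.3 kcal/mol eight times out of ten; the lower member stays the lower in 153 of 162 pairs that can be ranked; here the difference is no steadier than a single reaction energy, whose median shift is 0.1 kcal/mol against 0.1 kcal/mol; the accuracy of either level is not what these counts test. This pair: a change of 0.2 kcal/mol in the difference, within the 0.3 kcal/mol that covers eight pairs in ten; and the ethyl member keeps the lower reaction energy from B3LYP-D3(BJ)/def2-SVP to B3LYP-D3(BJ)/def2-TZVP.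

How often such an estimate holds was counted on some computed cases of the class; for further cases it may hold less often.

The reaction energies are better taken from ωB97M-V/def2-TZVP, which on the same geometries gives -3.7 kcal/mol for the oxazol-2-yl member and -5.2 kcal/mol for the ethyl member. In electronic energy each step is therefore downhill, not uphill.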